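Bonds to make and break in `COc1ccc([C:4](=[CH2:2])[CH2:3][O:8][C:5](SC)=[S:9])cc1>>COc1ccc([C:4]([CH2:2][S:9][C:5](SC)=[O:8])=[CH2:3])cc1`: S9-C2 has to form and O8-C3 has to break. The step drawn here, read from left to right, is a concerted [3,3] rearrangement of an O-allylic thiono compound to the S-allylic thiolo compound. Start with the reactant, `[CH2:2]=[C:4]([CH2:3][O:8][C:5](=[S:9])SC)c1ccc(OC)cc1`. C4 is an alkene carbon: it carries a para-methoxyphenyl ring, is double-bonded to the terminal methylene C2, and is singly bonded to the methylene C3. C3 bears O8, and O8 links on to C5. C5 is the thiocarbonyl carbon, with a double bond to S9, a single bond to O8 and a methylthio group. C2 carries two hydrogens and no heteroatom, and S9 is bonded to C5 alone. The chain from C2 through C4, C3, O8 and C5 to S9 has six atoms, and its two ends, C2 and S9, are the atoms that join. Along the chain, C4-C2 drops to a single bond, C3-C4 rises to a double bond, S9-C5 drops to a single bond and C5-O8 rises to a double bond. At the saddle point in the calculation, these same atoms form a ring of six atoms in a chair. The product, `[CH2:3]=[C:4]([CH2:2][S:9][C:5](=[O:8])SC)c1ccc(OC)cc1`, has S9 as a bridge between C2 and C5, a carbon-oxygen double bond at C5 and a new terminal methylene at C3. Counted from the reactant at its lowest located minimum: electronic energies, gas phase, geometries from B3LYP-D3(BJ)/def2-SVP throughout. Between B3LYP/def2-SVP and B3LYP-D3(BJ)/def2-SVP this step's barrier moves by -0.8 kcal/mol: from 26.9 kcal/mol to 26.1 kcal/mol. Its class, 201 steps computed alike, has a median of -2.2 kcal/mol for that change, with eight of ten from -3.5 kcal/mol to -1.0 kcal/mol: this step lies over the upper end of that span. The barrier at B3LYP-D3(BJ)/def2-SVP of a next step computed alike is estimated by its barrier at B3LYP/def2-SVP with the class's median added, give or take 1.3 kcal/mol: of the steps counted, eight of ten or more bear that out. With nothing added this step's barriers at B3LYP/def2-SVP and at B3LYP-D3(BJ)/def2-SVP lie 0.8 kcal/mol apart; with the median added the sum reads 24.7 kcal/mol and misses by 1.4 kcal/mol: outside the allowance; for this one step adding the median widens the miss. The 201 steps counted include this step.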